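Notes on one step. Start at the reactant end of the path, with the bicycle as drawn and all its bonds in place: `COC(=O)[C:9]1=[C:2]([N+](=O)[O-])[C@H:4]2O[C@@H:3]1[CH:8]=[CH:6]2`. Reading the labels: C2 and C9 share one ring double bond, C2 carries the nitro group and C9 the ester group. Neither of these two carbons has a hydrogen. C4 is bonded to C2, and C3 is bonded to C9. C6 and C8 share the other double bond, with C6 bonded to C4 and C8 bonded to C3. C3, C4, C6 and C8 carry one hydrogen each. One oxygen bridges C3 and C4.

The six ring carbons make a six-membered ring, and the oxygen bridge divides the bicycle into two five-membered rings.

The whole step as drawn: `COC(=O)[C:9]1=[C:2]([N+](=O)[O-])[C@H:4]2O[C@@H:3]1[CH:8]=[CH:6]2>>COC(=O)[c:9]1[c:2]([N+](=O)[O-])[cH:4]o[cH:3]1.[CH:6]#[CH:8]`.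

As drawn, from left to right, this step is a retro-Diels-Alder loss of an alkyne from a 7-oxanorbornadiene to a furan.

Reading across the arrow: C4-C6 breaks and C3-C8 breaks. Those are the two bonds that break, and no bond forms as drawn. C6 and C8 leave as `[CH:6]#[CH:8]`, and C8-C6 rises to a triple bond. The other product is `COC(=O)[c:9]1[cH:3]o[cH:4][c:2]1[N+](=O)[O-]`. In the usual drawing of that ring, C4-C2 rises to a double bond, C9-C3 rises to a double bond, and C2-C9 drops to a single bond. The bridge oxygen keeps its bonds to C3 and C4 on both sides of the arrow. The nitro group stays on C2 and the ester group stays on C9.

Conventions for these notes. Barriers are counted from the minimum at the reactant end of the path; unless something else is named they are given in electronic energy, in the gas phase, at B3LYP-D3(BJ)/def2-SVP. Bond orders are Wiberg bond orders in the IAO basis and charges are IAO charges.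

Where does the transition state lie? The transition state lies at 52% of the stretch of the path in which the bonds change, and judged by how far the bond changes have come, the transition state is late.

Do the bonds change in one go or one after the other? Along the path the bonds change in one stage. C4-C6 reaches half of its change at 47% of the stretch of the path in which the bonds change, and C3-C8 reaches half of its change at 43% of that stretch.

Now walk the path, looking at C4-C6 and C3-C8. 50% into the stretch of the path in which the bonds change, the electronic energy at B3LYP-D3(BJ)/def2-SVP in the gas phase stands at 36.4 kcal/mol above the minimum at the reactant end of the path; C4-C6 is 2.08 Å long (bond order 0.43), C3-C8 is 2.17 Å long (0.38).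

For the step as a whole, the calculation has a 36.4 kcal/mol barrier in electronic energy above the minimum at the reactant end of the path at B3LYP-D3(BJ)/def2-SVP in the gas phase. Beside it stands a 41.0 kcal/mol barrier in electronic energy above the minimum at the reactant end of the path at ωB97M-V/def2-TZVP//B3LYP-D3(BJ)/def2-SVP in the gas phase.

Back to C4-C6 and C3-C8. 77% into the stretch of the path in which the bonds change, the electronic energy at B3LYP-D3(BJ)/def2-SVP in the gas phase stands at 29.3 kcal/mol above the minimum at the reactant end of the path; C4-C6 is 2.36 Å long (bond order 0.14), C3-C8 is 2.42 Å long (0.12).

At 77% of that stretch the path is not yet at its end: the energy there lies 19.5 kcal/mol above the minimum at the product end of the path. Next comes a reaction energy in electronic energy between the minima at the two ends of the path at B3LYP-D3(BJ)/def2-SVP in the gas phase that comes to 9.8 kcal/mol.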